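Student: The calculation gives several numbers for this hydrogen shift, so which one is "the barrier"?

Tutor: Let's begin with the drawing, before any number: `CC(C)(C)[CH2:3][C:6][O:2]C>>CC(C)(C)/[CH:3]=[CH:6]/[O:2]C`. On the left, C6 carries the methoxy group through O2, and its only other bond goes to C3. C3 is a methylene carbon, holding H3, a second hydrogen and the tert-butyl group. On the right, C3 holds one hydrogen and the tert-butyl group, while C6 holds the former H3 and the methoxy group. So H3 moves between two neighbouring carbons: H3-C6 forms, H3-C3 breaks, and C3-C6 rises to a double bond.

The step drawn here, read from left to right, is a 1,2-shift of hydrogen in a singlet carbene.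

That leaves three questions. How high is the saddle point on this shift? Does that height change when we change the kind of energy? And where does the path end?

For the height we need a convention: energies are given in electronic energy at ωB97M-V/def2-TZVP//B3LYP-D3(BJ)/def2-SVP in the gas phase and a barrier is counted from the reactant at its lowest located minimum, unless something else is named. On that footing, the shift of H3 has a 22.3 kcal/mol barrier above the reactant at its lowest located minimum, in electronic energy at ωB97M-V/def2-TZVP//B3LYP-D3(BJ)/def2-SVP in the gas phase. This is our starting point, the bare electronic energy.

Now let's go through the other kinds of energy one at a time. Zero-point energy is the vibrational energy that a molecule keeps even in its lowest vibrational state. With that term included, the same saddle point has a 20.4 kcal/mol barrier above the reactant at its lowest located minimum, in electronic energy with zero-point energy at ωB97M-V/def2-TZVP//B3LYP-D3(BJ)/def2-SVP in the gas phase.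

Enthalpy is the next kind, and for it the calculation reports a 20.2 kcal/mol barrier above the reactant at its lowest located minimum, in enthalpy at ωB97M-V/def2-TZVP//B3LYP-D3(BJ)/def2-SVP in the gas phase.

Free energy comes after that, and here the step has a 20.8 kcal/mol barrier above the reactant at its lowest located minimum, in free energy (harmonic, 1 atm) at ωB97M-V/def2-TZVP//B3LYP-D3(BJ)/def2-SVP in the gas phase.

Now take the treatment of the low modes, where the same saddle point carries a 20.6 kcal/mol barrier above the reactant at its lowest located minimum, in free energy (low modes after Grimme, 1 atm) at ωB97M-V/def2-TZVP//B3LYP-D3(BJ)/def2-SVP in the gas phase.

The standard state is the last thing to vary. For the harmonic treatment, the shift then has a 20.8 kcal/mol barrier above the reactant at its lowest located minimum, in free energy (harmonic, 1 M) at ωB97M-V/def2-TZVP//B3LYP-D3(BJ)/def2-SVP in the gas phase. For the low modes after Grimme, the entry is a 20.6 kcal/mol barrier above the reactant at its lowest located minimum, in free energy (low modes after Grimme, 1 M) at ωB97M-V/def2-TZVP//B3LYP-D3(BJ)/def2-SVP in the gas phase.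

All of these belong to one saddle point, and each is correct once its kind of energy is named. What remains is the end of the path, where the shift of H3 delivers `CO/C=C/C(C)(C)C`.

The step has a reaction energy of -45.8 kcal/mol between the minima at the two ends of the path, in electronic energy at ωB97M-V/def2-TZVP//B3LYP-D3(BJ)/def2-SVP in the gas phase.

The path also shows a reaction energy of -49.5 kcal/mol between the minima at the two ends of the path, in electronic energy at B3LYP-D3(BJ)/def2-SVP in the gas phase.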